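`C[CH2:4][S:3][S@@:5](C1CCC1)=[O:7]`

Carbon C4 carries a methyl group and the hydrogen H4, and it is bonded to the sulfur S3. S3 is joined to a second sulfur, S5, which bears a cyclobutyl group and the doubly bonded oxygen O7. The step as drawn is `C[CH2:4][S:3][S@@:5](C1CCC1)=[O:7]>>C[CH:4]=[S:3].C1CC([S:5][OH:7])C1`.

As drawn, from left to right, this step is a syn elimination of a thiosulfinate over five centres, giving a thiocarbonyl compound and a sulfenic acid.

The drawing shows that H4-O7 forms while H4-C4 and S3-S5 break. C4-S3 rises to a double bond and S5-O7 drops to a single bond. The atoms H4, C4, S3, S5 and O7 form a ring of five atoms at the transition state.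

From the structures, the forecaster reasoned that S3-S5 was a weak, long bond and cheap to stretch. It expected that length to let the ring reach H4 with ease. The lone pair on S3 should help as C4-S3 acquired double-bond character. The forecaster judged the sulfinyl oxygen a reasonable internal base. The forecaster concluded that these features would ease the climb.

For the balance of the whole step, the forecaster reasoned that the weak sulfur-sulfur bond and a carbon-hydrogen bond would be lost. It expected only a relatively weak oxygen-hydrogen bond and a poor carbon-sulfur pi bond in return. The forecaster concluded that the products would lie above the reactant.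

For the energies, here the level is ωB97M-V/def2-TZVP//B3LYP-D3(BJ)/def2-SVP in the gas phase, energies are told in electronic energy and a barrier is measured from the reactant at its lowest located minimum, save where something else is named. The calculation gives a barrier of 31.5 kcal/mol above the reactant at its lowest located minimum, in electronic energy at ωB97M-V/def2-TZVP//B3LYP-D3(BJ)/def2-SVP in the gas phase.

The blind forecast of 28.0 kcal/mol for the barrier in electronic energy above the reactant at its lowest located minimum at ωB97M-V/def2-TZVP//B3LYP-D3(BJ)/def2-SVP in the gas phase lies 3.5 kcal/mol under the calculated value.

The minimum at the reactant end of the path offers a starting point of its own, and the count from it yields a barrier of 28.7 kcal/mol above the minimum at the reactant end of the path, in electronic energy at ωB97M-V/def2-TZVP//B3LYP-D3(BJ)/def2-SVP in the gas phase.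

Turning to the level of theory, one set of structures, the saddle point and the minima on both sides as optimised at B3LYP-D3(BJ)/def2-SVP, gives a barrier in electronic energy above the reactant at its lowest located minimum in the gas phase of 20.2 kcal/mol at B3LYP-D3(BJ)/def2-SVP, 29.7 kcal/mol at M06-2X/def2-TZVP, 25.4 kcal/mol at ωB97X-D/6-311+G(d,p) and 31.5 kcal/mol at ωB97M-V/def2-TZVP. Two of these values can be set against the value at the level of the geometry. In electronic energy in the gas phase, the change from B3LYP-D3(BJ)/def2-SVP to M06-2X/def2-TZVP//B3LYP-D3(BJ)/def2-SVP raises the barrier, counted from the reactant at its lowest located minimum, by 9.5 kcal/mol. Likewise, in electronic energy in the gas phase, the change from B3LYP-D3(BJ)/def2-SVP to ωB97X-D/6-311+G(d,p)//B3LYP-D3(BJ)/def2-SVP raises the barrier, counted from the reactant at its lowest located minimum, by 5.2 kcal/mol.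

The step leads to a reaction energy that comes to 17.0 kcal/mol between the minima at the two ends of the path, in electronic energy at ωB97M-V/def2-TZVP//B3LYP-D3(BJ)/def2-SVP in the gas phase. The geometry's own level gives a reaction energy that comes to 8.7 kcal/mol between the minima at the two ends of the path, in electronic energy at B3LYP-D3(BJ)/def2-SVP in the gas phase. Full separation brings a reaction energy that comes to 22.1 kcal/mol between the separate, relaxed molecules of the two sides, in electronic energy at ωB97M-V/def2-TZVP//B3LYP-D3(BJ)/def2-SVP in the gas phase.

The blind forecast of 10.0 kcal/mol for the reaction energy in electronic energy between the separate, relaxed molecules of the two sides at ωB97M-V/def2-TZVP//B3LYP-D3(BJ)/def2-SVP in the gas phase lies 12.1 kcal/mol under the calculated value.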